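`C=N[C:4](=[CH2:2])[CH:7](N)[NH:8]C`

C7, bearing two nitrogen groups, stands next to the alkene carbon C4 in the reaction `C=N[C:4](=[CH2:2])[CH:7](N)[NH:8]C>>C=N[C:4]1([NH:8]C)[CH2:2][CH:7]1N`. The steps of one class all share one pattern of changing bonds between the same elements; in this step a carbon-carbon bond forms, a carbon-nitrogen bond forms, a carbon-nitrogen bond breaks and a carbon-carbon double bond becomes a single bond; the members are steps that start from one molecule, taken from two public data sets and computed anew. Membership goes by the changing bonds and by which of them share an atom, not by what else the molecule bears; the largest member has 10 non-hydrogen atoms. The reactant is acyclic. C4 carries the methylene end C2 through a double bond, and its third substituent is the nitrogen of an imine whose far end is a second methylene group. C7, the neighbour of C4, is a saturated carbon with one hydrogen, an amino group and the nitrogen N8; N8 in turn bears one hydrogen and a methyl group. In the step, the C7-N8 bond breaks and the N8-C4 bond forms, so N8 changes its carbon from C7 to C4. The C7-C2 bond also forms, and C4-C2 drops to a single bond. At the saddle point the reacting atoms C7, C2, C4 and N8 form a ring of four atoms. What is new in the product `C=N[C:4]1([NH:8]C)[CH2:2][CH:7]1N` is a three-membered carbon ring of C2, C4 and C7. C4 now bears the imine nitrogen and the methylamino group, C7 the amino group and one hydrogen, and C2 two hydrogens. Barriers from the minimum at the reactant end of the path, in electronic energy, in the gas phase, on geometries optimised at B3LYP-D3(BJ)/def2-SVP. At M06-2X/def2-TZVP this step's barrier is 73.7 kcal/mol, at ωB97M-V/def2-TZVP 72.2 kcal/mol: a move by -1.5 kcal/mol. Over 182 steps of the class, computed alike, that change has a median of -1.1 kcal/mol; its middle eight tenths run from -2.2 kcal/mol to -0.2 kcal/mol: this step lies inside that span. For a next step of this class computed alike, add the class's median to its barrier at M06-2X/def2-TZVP and allow 1.1 kcal/mol either way for the barrier at ωB97M-V/def2-TZVP: eight of ten or more of the counted steps lay inside. If nothing is added, this step's barrier at M06-2X/def2-TZVP is 1.5 kcal/mol off the one at ωB97M-V/def2-TZVP; once the median is added the distance is 0.4 kcal/mol (the sum: 72.6 kcal/mol): within the allowance. This step is itself among the 182 steps counted.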